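Let us take this slowly, starting with what is on the board: `NC(=O)[CH:5]=[CH2:9].N=[C:3]=[NH:7]>>NC(=O)[C:5]#[CH:9].[H]/N=[CH:3]/[NH2:7]`. Partner A is `[CH2:9]=[CH:5]C(N)=O`, which bears H9, H5, C5 and C9, and partner B is `N=[C:3]=[NH:7]`, which bears C3 and N7.

The forecaster pictured both hydrogens of partner A moving in one go, one to the central carbon of partner B and one to a terminal nitrogen. Let us stay with the drawing for a moment and see what that asks of the atoms. C5 carries the amide group and H5, C9 carries H9, and C5-C9 is drawn double. On the right-hand side C5-C9 is drawn triple, the former H5 sits on C3, the former H9 sits on N7, and N7-C3 drops to a single bond. Two bonds form, C3-H5 and N7-H9, and two break, C5-H5 and C9-H9. The reacting atoms C5, H5, C3, N7, H9 and C9 make a ring of six.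

Now the forecaster's costing. The forecaster reasoned that turning a double bond into a triple bond would cost a great deal. It thought the gain from reshaping partner B would only partly pay for that, so that the step should be uphill. The forecaster argued that the barrier should carry that cost along with the need to break two strong carbon-hydrogen bonds in one step. The forecaster inferred that an uphill step would have a late transition state. Both breaking carbon-hydrogen bonds should then be considerably stretched at that point. The forecaster expected C5-H5 to be stretched somewhat more than C9-H9, because the forming C3-H5 bond would trail.

We can turn to the calculation now. What follows is electronic energy at ωB97M-V/def2-TZVP on geometries from B3LYP-D3(BJ)/def2-SVP in the gas phase wherever nothing else is named, with each barrier counted from the separated molecules. Comparing the two sides of the equation, we arrive at a reaction energy in electronic energy between the separate, relaxed molecules of the two sides at ωB97M-V/def2-TZVP//B3LYP-D3(BJ)/def2-SVP in the gas phase that comes to 22.7 kcal/mol. The structure at the top of the climb is a true saddle point, with a single imaginary frequency of 1330i cm-1. For its height we have a barrier of 73.8 kcal/mol in electronic energy above the separated molecules at ωB97M-V/def2-TZVP//B3LYP-D3(BJ)/def2-SVP in the gas phase. The blind forecast of 62.0 kcal/mol for the barrier in electronic energy above the separated molecules at ωB97M-V/def2-TZVP//B3LYP-D3(BJ)/def2-SVP in the gas phase was 11.8 kcal/mol too low.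

Next come the carbon-hydrogen bonds that have to break. On C5 we begin with a C5-H5 distance of 1.09 Å at the reactant end of the path and arrive at a C5-H5 distance of 1.30 Å at the transition state. The forecast of 1.42 Å for C5-H5 was 0.12 Å too long. On C9 the same two points of the path give a C9-H9 distance of 1.09 Å at the reactant end of the path and a C9-H9 distance of 1.52 Å at the transition state. The forecast of 1.38 Å for C9-H9 was 0.14 Å too short. At the receiving atoms, the saddle point has a C3-H5 distance of 1.36 Å and an N7-H9 distance of 1.18 Å. The product end of the path has a C3-H5 distance of 1.11 Å at the product end of the path and an N7-H9 distance of 1.01 Å.

A word on terms as we move from distances to electrons: bond orders are Wiberg bond orders in the IAO basis and charges are IAO charges, at B3LYP-D3(BJ)/def2-SVP. Between the two molecules, partner A has given up 0.12 e of charge at the transition state, and partner B has taken up 0.12 e of charge at the transition state. For the two bonds that break, the bond order of C5-H5 at the transition state, 0.49, is larger than that of C9-H9, 0.33. For the two new bonds, the bond order of C3-H5 at the transition state, 0.43, is smaller than that of N7-H9, 0.58. The two remaining bonds of the ring stand at C5-C9 with a bond order of 2.22 at the transition state and N7-C3 with a bond order of 1.46.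

So how far has each bond come? C5-H5 has made 48% of its change in bond order, and C9-H9 has made 66% of its change in bond order. C3-H5 has made 47% of its change in bond order, and N7-H9 has made 64% of its change in bond order. Along the path the bonds change in one stage, and the step carries a synchronicity of 0.90 at the transition state. On average the four forming and breaking bonds stand at 56% of their change in bond order at the transition state. The blind forecast that the transition state would be late does not hold: the transition state is central.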